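Note to self, keep the atom map straight on this one. The forecaster could see the two structures, the bonds that change, the level, the medium and what was asked. It could see no number of the calculation.

Partner A is `C=[CH:4][CH2:1][NH2:5]`, which bears C1, H5, C4 and N5, and partner B is `[H]/[N:6]=[CH:3]/C=C`, which bears C3 and N6. Reading partner A along its chain: C4 is the inner carbon of a vinyl group and is joined to the methylene carbon C1, and C1 carries N5, which bears H5. In partner B, C3 carries a vinyl group and a double bond to N6. Every species as drawn is neutral. Two bonds form, C4-C3 and H5-N6, and two break, C1-C4 and N5-H5. C1-N5 rises to a double bond, and C3-N6 drops to a single bond. So H5 crosses from N5 to N6, and the vinyl carbon C4 crosses from C1 to C3. Going round the ring, N5, C1, C4, C3, N6 and H5 make the six atoms of the transition state. One product is a small molecule holding just C1 and N5, and in the other C3 carries N6 and two vinyl groups.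

From these structures the forecaster pictured a concerted cyclic transfer of a hydrogen and a carbon fragment. It reasoned that the step would swap one carbon-carbon single bond and one nitrogen-hydrogen bond for bonds of the same kinds. It reasoned that one carbon-nitrogen pi bond would be swapped for another. It argued that this near-symmetry in bonding should give a central transition state. The forecaster thought that the lone pair on N5 would help by pushing into the forming double bond. It thought that the conjugated imine would be a decent acceptor at C3. It expected the breaking of a carbon-carbon sigma bond to weigh heavier on the barrier than that help. The forecaster expected a hydrogen passing between two nitrogens of similar basicity to sit roughly midway. It expected the forming H5-N6 distance to be slightly longer than the breaking N5-H5 distance because the heavy-atom bond to C3 would trail.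

Now the calculation, energies at the head. Barriers are counted from the separated molecules; unless something else is named they are given in electronic energy, in the gas phase, at B3LYP-D3(BJ)/def2-SVP. For the step as a whole there is an 8.6 kcal/mol reaction energy in electronic energy between the separate, relaxed molecules of the two sides at B3LYP-D3(BJ)/def2-SVP in the gas phase. The climb itself is a barrier in electronic energy above the separated molecules at B3LYP-D3(BJ)/def2-SVP in the gas phase that comes to 55.5 kcal/mol. The blind forecast of 38.0 kcal/mol for the barrier in electronic energy above the separated molecules at B3LYP-D3(BJ)/def2-SVP in the gas phase lies 17.5 kcal/mol under the calculated value.

How does that climb divide between the two partners? The electronic distortion energy of partner B at B3LYP-D3(BJ)/def2-SVP in the gas phase, 14.7 kcal/mol, is smaller than that of partner A, 89.4 kcal/mol. Next to these costs stands an electronic interaction energy of -48.7 kcal/mol between the two distorted partners at the transition state at B3LYP-D3(BJ)/def2-SVP in the gas phase. On the frontier orbitals, the gap from the HOMO of partner B to the LUMO of partner A, 7.6 eV, is larger than the gap from the HOMO of partner A to the LUMO of partner B, 5.2 eV.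

Now the geometry, one bond at a time, beginning with the hydrogen in transit. The bond it leaves shows N5-H5 measuring 1.03 Å at the reactant end of the path and N5-H5 measuring 1.49 Å at the transition state. The forecast of 1.25 Å for N5-H5 is 0.24 Å shorter than the calculated value. On the arrival side come H5-N6 measuring 1.03 Å at the product end of the path and H5-N6 measuring 1.12 Å at the transition state. The forecast of 1.35 Å for H5-N6 is 0.23 Å longer than the calculated value.

The two carbon-carbon bonds complete the ring. The bond that breaks has C1-C4 measuring 1.51 Å at the reactant end of the path and C1-C4 measuring 1.86 Å at the transition state. The new bond has C4-C3 measuring 2.01 Å and C4-C3 measuring 1.52 Å at the product end of the path.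

Next the bonding itself, where charges are IAO charges and bond orders are Wiberg bond orders in the IAO basis. The bond order of H5-N6 at the transition state, 0.64, is larger than that of C4-C3, 0.48, and the bond order of N5-H5 at the transition state, 0.28, is smaller than that of C1-C4, 0.59. The two bonds whose order changes show a bond order of 1.41 for C1-N5 at the transition state and a bond order of 1.32 for C3-N6.

Expressed as progress, H5-N6 has made 71% of its change in bond order, and N5-H5 has made 72% of its change in bond order. N5-H5 and H5-N6 are about equally far along at the transition state, and along the path N5-H5 and H5-N6 change together. For the carbon-carbon pair, C4-C3 has made 49% of its change in bond order at the transition state, and C1-C4 has made 42% of its change in bond order. At the transition state, C4-C3 is less advanced than H5-N6, and N5-H5 is further along than C1-C4 at the transition state. On average the four forming and breaking bonds stand at 58% of their change in bond order at the transition state. The blind forecast that the transition state would be central holds: the transition state is central. This step's barrier is better taken from ωB97M-V/def2-TZVP, which on the same geometries gives 67.1 kcal/mol.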